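How does this aldehyde add across this methoxyfuran, and what separates its four paths?

Begin with the drawings. The first molecule is `CO[c:9]1[cH:8][cH:5]o[cH:4]1`, a five-membered ring holding one oxygen. C4 and C5 are the two ring carbons bonded to that oxygen, and they are the ends that react. The methoxy group stands on C9, the ring neighbour of C4, and C8, bearing a hydrogen, is the ring neighbour of C5. The second molecule is `CC(=O)OC[CH:3]=[O:7]`. Its carbonyl is C3 double-bonded to O7, C3 carries one hydrogen, and the acetoxymethyl group sits directly on C3.

Two new bonds form, and the carbonyl can lie across the ring ends in two ways. On the para paths C5-C3 forms and C4-O7 forms, as in `CO[c:9]1[cH:8][cH:5]o[cH:4]1.CC(=O)OC[CH:3]=[O:7]>>CO[C:9]1=[CH:8][C@H:5]2O[C@@H:4]1[O:7][C@@H:3]2COC(C)=O`. On the meta paths C4-C3 forms and C5-O7 forms, as in `CO[c:9]1[cH:8][cH:5]o[cH:4]1.CC(=O)OC[CH:3]=[O:7]>>CO[C:9]1=[CH:8][C@H:5]2O[C@@H:4]1[C@H:3](COC(C)=O)[O:7]2`. Each direction comes in an exo and an endo form, which gives four paths from the same two molecules. In all four products C3-O7 has dropped to a single bond and C8-C9 has risen to a double bond.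

Here is how a forecaster argued from the structures alone. The forecaster reasoned that the methoxy group should decide the direction. It reasoned that the group would push electron density most strongly onto C4. The forecaster thought that C3 should be the electrophilic end of the carbonyl, so C4-C3 should be the cheapest bond to form. Both meta paths should then lie well below both para paths, with O7 closing onto C5. The forecaster expected that a para path would waste the nucleophilic C4 on O7. Between endo and exo the forecaster expected a small gap. It thought that a slight attraction between the ester group and the furan ring would put endo below exo in each direction.

Now the energies. The setting, unless another is named: electronic energy, ωB97M-V/def2-TZVP//B3LYP-D3(BJ)/def2-SVP, the gas phase, with a barrier measured from the separated molecules. The blind forecast that the barriers would rise in the order the endo meta path, the exo meta path, the endo para path and the exo para path holds as far as the calculation tells them apart: in rising order of the barrier in electronic energy above the separated molecules at ωB97M-V/def2-TZVP//B3LYP-D3(BJ)/def2-SVP in the gas phase: the exo meta path, 18.1 kcal/mol, and the endo meta path, 18.7 kcal/mol, about the same; the endo para path, 20.4 kcal/mol; the exo para path, 23.3 kcal/mol.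

Take the two meta paths side by side: the barrier in electronic energy above the separated molecules at ωB97M-V/def2-TZVP//B3LYP-D3(BJ)/def2-SVP in the gas phase of the endo meta path and that of the exo meta path lie 0.6 kcal/mol apart, which counts as about the same. The exo meta path and the endo meta path lie too close to name a winner. Between the two exo paths, the barrier in electronic energy above the separated molecules at ωB97M-V/def2-TZVP//B3LYP-D3(BJ)/def2-SVP in the gas phase of the exo meta path lies 5.2 kcal/mol below that of the exo para path. Beside the exo meta path stands the endo para path: the barrier in electronic energy above the separated molecules at ωB97M-V/def2-TZVP//B3LYP-D3(BJ)/def2-SVP in the gas phase of the endo para path lies 2.3 kcal/mol above that of the exo meta path. The series as a whole spans a range of 5.2 kcal/mol between the lowest and the highest value of the barrier in electronic energy above the separated molecules at ωB97M-V/def2-TZVP//B3LYP-D3(BJ)/def2-SVP in the gas phase in the series.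

What do the transition states look like? In each of them the reacting atoms form a ring of six atoms. By bond order is meant the Wiberg bond order in the IAO basis, by charge the IAO charge, at B3LYP-D3(BJ)/def2-SVP. The transition state is central in all four paths.

Take the exo para transition state: on average the two forming bonds stand at 51% of their change in bond order at the transition state of the exo para path, and it has a synchronicity of 0.75 at the transition state of the exo para path. At the transition state of the exo para path, C4-O7 is less advanced than C5-C3. Its two ring ends carry a charge of 0.04 e on C5 at the transition state of the exo para path and a charge of 0.13 e on C4.

The endo para path comes next: on average the two forming bonds stand at 49% of their change in bond order at the transition state of the endo para path, alongside a synchronicity of 0.74 at the transition state of the endo para path. At the transition state of the endo para path, C4-O7 is less advanced than C5-C3. The ring ends here show a charge of 0.03 e on C5 at the transition state of the endo para path and a charge of 0.16 e on C4.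

Turn now to the meta direction, exo form: on average the two forming bonds stand at 53% of their change in bond order at the transition state of the exo meta path, with a synchronicity of 0.69 at the transition state of the exo meta path. At the transition state of the exo meta path, C5-O7 is less advanced than C4-C3. On the ring ends stand a charge of 0.00 e on C4 at the transition state of the exo meta path and a charge of 0.18 e on C5.

Its endo partner remains: on average the two forming bonds stand at 51% of their change in bond order at the transition state of the endo meta path, and its saddle point has a synchronicity of 0.71 at the transition state of the endo meta path. At the transition state of the endo meta path, C4-C3 is further along than C5-O7. The ring ends carry a charge of 0.00 e on C4 at the transition state of the endo meta path and a charge of 0.18 e on C5.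

Now the products. The exo para path ends at `COC1=C[C@H]2O[C@@H]1O[C@@H]2COC(C)=O`, with a reaction energy of -5.8 kcal/mol in electronic energy between the separate, relaxed molecules of the two sides at ωB97M-V/def2-TZVP//B3LYP-D3(BJ)/def2-SVP in the gas phase on the exo para path. The exo meta path ends at `COC1=C[C@@H]2O[C@@H](COC(C)=O)[C@H]1O2`, with a reaction energy of -6.6 kcal/mol in electronic energy between the separate, relaxed molecules of the two sides at ωB97M-V/def2-TZVP//B3LYP-D3(BJ)/def2-SVP in the gas phase on the exo meta path. The endo para path ends at `COC1=C[C@H]2O[C@@H]1O[C@H]2COC(C)=O`, with a reaction energy of -6.4 kcal/mol in electronic energy between the separate, relaxed molecules of the two sides at ωB97M-V/def2-TZVP//B3LYP-D3(BJ)/def2-SVP in the gas phase on the endo para path. The endo meta path ends at `COC1=C[C@H]2O[C@@H](COC(C)=O)[C@@H]1O2`, with a reaction energy of -7.1 kcal/mol in electronic energy between the separate, relaxed molecules of the two sides at ωB97M-V/def2-TZVP//B3LYP-D3(BJ)/def2-SVP in the gas phase on the endo meta path.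

A second set of barriers comes from the method used for the geometries. The exo para path has a barrier of 20.5 kcal/mol in electronic energy above the separated molecules at B3LYP-D3(BJ)/def2-SVP in the gas phase on the exo para path. The exo meta path comes to a barrier of 15.8 kcal/mol in electronic energy above the separated molecules at B3LYP-D3(BJ)/def2-SVP in the gas phase on the exo meta path. The endo para path shows a barrier of 17.5 kcal/mol in electronic energy above the separated molecules at B3LYP-D3(BJ)/def2-SVP in the gas phase on the endo para path. The endo meta path has a barrier of 15.6 kcal/mol in electronic energy above the separated molecules at B3LYP-D3(BJ)/def2-SVP in the gas phase on the endo meta path.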